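Which bonds change in this step, and how high is its barrier?

Let us begin with the groups as they are drawn: `C[C:8](=O)[O:7]/[CH:1]=[N:6]/c1ccc(C#N)cc1>>C[C:8](=O)[N:6](c1ccc(C#N)cc1)[CH:1]=[O:7]`. The step drawn here, read from left to right, is a Mumm rearrangement.

In the reactant, C8 is a carbonyl carbon that bears a methyl group and a doubly bonded oxygen, and its third bond joins it to O7. O7 links C8 to C1, a carbon with one hydrogen and a double bond to N6. N6 bears a benzene ring with a cyano group in the para position. The four reacting atoms therefore form the chain C8, O7, C1, N6, with C8 and N6 at its two ends.

Now the changes. N6-C8 forms and O7-C8 breaks, which gives C8 a bond to N6 in place of its bond to O7. C1-O7 rises to a double bond, and C1-N6 drops to a single bond. In the product, N6 bears three carbon groups: the acetyl group through C8, a formyl group through C1, and the cyano-substituted benzene ring. O7 is now the carbonyl oxygen of that formyl group.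

The two barriers told here count from the reactant at its lowest located minimum; in this class one molecule passes through the saddle point; all at B3LYP-D3(BJ)/def2-SVP in the gas phase, the geometries and harmonic frequencies too.

Vibrations keep half a quantum each even at absolute zero: the zero-point energy; its change on the way to the saddle point goes into the barrier.

This step shows 18.5 kcal/mol as electronic barrier and 17.9 kcal/mol with zero-point energy, hence a correction of -0.6 kcal/mol.

155 of this class's steps give a median correction of -0.8 kcal/mol; their middle four fifths span -1.1 kcal/mol to -0.6 kcal/mol; the step told here lies at the upper end of that range.

With only the electronic barrier of a further step in hand: take off 0.8 kcal/mol, keep 0.3 kcal/mol as margin; at least four of five counted steps lay inside.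

The rule's answer for this step is 17.7 kcal/mol, the calculated barrier 17.9 kcal/mol; they part by 0.2 kcal/mol: inside the margin.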